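In the reaction `[CH:8]#[N+:3][O-:6].CC/[CH:2]=[CH:5]/[N+](=O)[O-]>>CC[C@H:2]1[CH:8]=[N:3][O:6][C@@H:5]1[N+](=O)[O-]`, C2 of the alkene carries an ethyl group and one hydrogen, C5 carries a nitro group and one hydrogen, and these two groups are drawn trans across the double bond; the third reacting carbon, C8, carries one hydrogen and is linked through N3 to O6. As drawn, from left to right, this step is a 1,3-dipolar cycloaddition of a nitrile oxide to an alkene. The left side holds two separate molecules. The nitrile oxide is a chain of three heavy atoms, C8, N3 and O6, with a triple bond C8-N3, a formal positive charge on N3 and a formal negative charge on O6. The nitroalkene is a chain of four carbons with the double bond C2-C5 at its nitro end. The right side holds one molecule, an isoxazoline, whose ring of five atoms runs through C2, C8, N3, O6 and C5, with no formal charge on N3 or O6. Two bonds are new on the product side, C8-C2 and O6-C5. C2-C5 is a double bond in the alkene and a single bond in the product, and C8-N3 is a triple bond in the nitrile oxide and a double bond in the product. C2 and C5 are stereocentres in the product. All energies are electronic energies in the gas phase; the geometries come from B3LYP-D3(BJ)/def2-SVP and stay the same at both levels; reaction energies are differences between the separate, relaxed molecules of the two sides. From B3LYP-D3(BJ)/def2-SVP to ωB97M-V/def2-TZVP this step's reaction energy goes from -41.3 kcal/mol to -48.5 kcal/mol: the reaction energy shifts by -7.2 kcal/mol. Among the 1,539 steps counted for this class, shifts run from -9.6 kcal/mol to -5.8 kcal/mol in eight cases of ten, with a median of -7.2 kcal/mol; this step, one of those counted, lies inside that span. With a further step of this class in hand, take 7.2 kcal/mol off the value at B3LYP-D3(BJ)/def2-SVP, and the result estimates its reaction energy at ωB97M-V/def2-TZVP; the margin is 2.4 kcal/mol, that span's farthest reach from its median; such a margin covers the move from one level to the other and says nothing of the error left at the second. On this step -41.3 kcal/mol less 7.2 kcal/mol gives -48.5 kcal/mol, which is the value computed at ωB97M-V/def2-TZVP to the tenth.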